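Begin at the reactant end of the path, before any bond has started to change. The step as drawn runs `c1ccc([S@:9]([CH2:5][CH:8]=[CH2:3])=[O:4])nc1>>c1ccc([S:9][O:4][CH2:3][CH:8]=[CH2:5])nc1`. As drawn, from left to right, this step is a [2,3]-sigmatropic rearrangement of an allylic sulfoxide or selenoxide (the Mislow-Evans type).

What do you have on the left? A neutral molecule with sulfur at its centre. S9 carries three neighbours: the oxygen O4, drawn doubly bonded to it; the methylene carbon C5 of an allyl group; and a carbon of a pyridine ring, the ring carbon right next to the ring nitrogen. That nitrogen is one atom away from S9's ring carbon and is bonded to no reacting atom. The structure is drawn with a defined configuration at S9. Now walk out along the allyl chain from sulfur. You meet C5, with two hydrogens; then C8, with one hydrogen; then C3, the terminal methylene with two hydrogens, joined to C8 by the double bond. The chain carries no substituent: apart from one another and sulfur, its three carbons bear hydrogen alone.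

And on the right? The product is an allyl sulfenate ester, again neutral as drawn. S9 has two neighbours, the same ring carbon and O4, and no configuration is drawn at S9. O4 now stands between S9 and C3. C3 is a methylene bound to oxygen, C8 still bears its one hydrogen, and C5 has become the terminal methylene of the alkene. The pyridine ring, six atoms as drawn, is the same on both sides.

Which bonds have to change to get you from left to right? C3-O4 forms, a new bond from oxygen to the other end of the allyl chain. C5-S9 breaks. One bond forms and one breaks, and three others change their order. C8-C5 rises to a double bond. C3-C8 drops to a single bond. S9-O4 drops to a single bond. So the allyl group leaves sulfur at one end and arrives on oxygen at its other end, with its double bond shifted along the chain.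

Where do all these changes meet? At the saddle point S9, O4, C3, C8 and C5 form a ring of five atoms.

A bond's progress is the share made of its change in Wiberg bond order from end to end of the path; the energies, electronic, in the gas phase, at B3LYP-D3(BJ)/def2-SVP, count from the minimum at the reactant end of the path. The step has a barrier of 12.0 kcal/mol and a reaction energy of -9.7 kcal/mol. The saddle point has C3-O4 at 2.11 Å (bond order 0.34) and C5-S9 at 2.48 Å (bond order 0.33). There the two forming and breaking bonds have come 47% of their way on the mean; in its class, 96 steps computed alike, the median is 45% and eight of ten lie between 39% and 49%: this step lies inside that span. These steps split at their median reaction energy, -10.2 kcal/mol: the more downhill half has its saddle points at a median of 43%, the other half at 47%: in this class the bonds have come less far at the saddle points of the more downhill steps; this step is of the less downhill half. Its class beside two others computed alike, in the order of their median reaction energies; each gives that median and the median of how far the bonds have come at the saddle points: 97 steps of the kind a gas-phase shift of a hydrogen from oxygen to silicon within the Lewis adduct of a silylene with a single water or alcohol molecule, the second half of the insertion into the O-H bond: -55.3 kcal/mol, 60%; this step's own class, 96 steps: -10.2 kcal/mol, 45%; 72 steps of the kind a [2,3]-sigmatropic rearrangement of a propargylic sulfenate to an allenyl sulfoxide: +4.1 kcal/mol, 50%. Within 6 points of the median of this step's class: there lie eight of ten or more of its steps, and so much a next step of the class has to allow for; less far the more downhill that next step is. A basis as small as def2-SVP describes oxidised sulfur poorly. On the same geometries the more reliable ωB97M-V/def2-TZVP gives this step a barrier of 24.1 kcal/mol and a reaction energy of +0.1 kcal/mol. At ωB97M-V/def2-TZVP the median reaction energy for this step's class would be about -1 kcal/mol in place of -10.2 kcal/mol. At ωB97M-V/def2-TZVP the median reaction energy for the [2,3]-sigmatropic rearrangement of a propargylic sulfenate to an allenyl sulfoxide would be about -4 kcal/mol in place of +4.1 kcal/mol, so over half of the steps counted for it are downhill, not uphill. By experiment, the equilibrium between an allylic sulfoxide and its sulfenate usually lies on the side of the sulfoxide.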